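In `C[C:4](=[O:2])[N-:7][N+:5]#[C:3]c1cccc(C(F)(F)F)c1>>C[c:4]1[o:2][c:3](-c2cccc(C(F)(F)F)c2)[n:5][n:7]1` one bond has to be made, C3-O2, and three bonds change their order, N7-C4, C3-N5 and C4-O2; no bond is broken outright. As drawn, from left to right, this step is a ring closure of an N-acyl nitrile imine to a 1,3,4-oxadiazole. The reactant `C[C:4](=[O:2])[N-:7][N+:5]#[C:3]c1cccc(C(F)(F)F)c1` is open: O2, C4, N7, N5 and C3 run in a chain, with a formal negative charge on N7 and a formal positive charge on N5, so the molecule as a whole is neutral. At one end of the chain stands C4, a carbonyl carbon that carries a methyl group, is double-bonded to O2 and is single-bonded to N7. N7 has two neighbours, C4 and N5. C3-N5 is drawn as a triple bond. At the other end stands C3, whose second neighbour is a carbon of a benzene ring; that ring bears a trifluoromethyl group at the meta position relative to C3. O2 has C4 as its one neighbour, and C3 has no bond to oxygen. Neither the methyl group nor the aryl ring has a bond that changes in this step. In the product `C[c:4]1[n:7][n:5][c:3](-c2cccc(C(F)(F)F)c2)[o:2]1`, C3-O2 forms and closes a five-membered ring of O2, C4, N7, N5 and C3. C4-O2 drops to a single bond, N7-C4 rises to a double bond, and C3-N5 stands as a double bond in the ring. O2 now bridges C3 and C4, C3 bears the aryl ring, C4 bears the methyl group, and both formal charges are gone. Barriers from the reactant at its lowest located minimum, in electronic energy, in the gas phase, on geometries optimised at B3LYP-D3(BJ)/def2-SVP. The barrier of this step: 7.1 kcal/mol at B3LYP/def2-SVP; 6.0 kcal/mol at B3LYP-D3(BJ)/def2-SVP; the move, -1.1 kcal/mol. Over 97 steps of the class, computed alike, that change has a median of -1.1 kcal/mol; its middle eight tenths run from -1.2 kcal/mol to -0.8 kcal/mol: this step lies inside that span. Add the class's median to a barrier at B3LYP/def2-SVP: in eight of ten or more of these steps the sum lay within 0.3 kcal/mol of the barrier at B3LYP-D3(BJ)/def2-SVP; on a next step of the class allow for as much. On this step itself 7.1 kcal/mol with the median added gives 6.0 kcal/mol, 0.0 kcal/mol from the 6.0 kcal/mol at B3LYP-D3(BJ)/def2-SVP: within that allowance; without the median added the miss is 1.1 kcal/mol; this step is itself among the 97 steps counted.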